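`CC[C:2]1=[CH:9][CH2:4]S[CH2:3]1`

A: Read the ring first. The sulfur links C3 and C4, C3 is bonded to C2, and C2 carries the ethyl group and the double bond to C9. C9 in turn is bonded to C4.

B: And the hydrogens that leave?

A: H3 sits on C3 and H4 on C4, so each stands next to the sulfur. As drawn, the step is `CC[C:2]1=[CH:9][CH2:4]S[CH2:3]1>>CC[c:2]1[cH:9][cH:4]s[cH:3]1.[H][H]`.

B: Which bonds change by the drawing?

A: C3-H3 and H4-C4 break, and H4-H3 forms.

As drawn, from left to right, this step is a loss of dihydrogen from a five-membered ring (a 1,4-elimination across the ring).

B: What would one expect from the structures alone?

A: The forecaster reasoned that six electrons would reorganize in one cycle. It expected a single concerted event with one transition state.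

B: And the two carbon-hydrogen bonds?

A: The forecaster thought the ethyl group too remote to separate them. It reasoned that the sulfur could serve C3 and C4 equally. It expected both cleavages and the growth of the hydrogen-hydrogen bond to run together.

B: How high, and where along the path?

A: The forecaster argued that two strong carbon-hydrogen bonds would stand partly broken at the transition state. It expected only a partly formed hydrogen molecule and only a partial gain from the aromatic ring there, so the barrier should be high. The forecaster judged that the transition state should sit roughly midway between the two ends.

B: Then let us follow the path. On what footing?

A: Energies are given in electronic energy at B3LYP-D3(BJ)/def2-SVP in the gas phase, unless something else is named, and a barrier is counted from the minimum at the reactant end of the path. Further, bond orders are Wiberg bond orders in the IAO basis.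

B: How do H4-H3, H4-C4 and C3-H3 stand on the climb?

A: 7% into the stretch of the path in which the bonds change, the electronic energy at B3LYP-D3(BJ)/def2-SVP in the gas phase stands at 35.7 kcal/mol above the minimum at the reactant end of the path; H4-H3 is 1.51 Å long (bond order 0.06), H4-C4 is 1.24 Å long (0.85), C3-H3 is 1.23 Å long (0.85).

B: Where does the transition state lie?

A: The transition state lies at 36% of the stretch of the path in which the bonds change. On its position, the blind forecast that the transition state would be central holds: judged by how far the bond changes have come, the transition state is central.

B: How high is it?

A: The calculation gives a 60.5 kcal/mol barrier in electronic energy above the minimum at the reactant end of the path at B3LYP-D3(BJ)/def2-SVP in the gas phase. Right beside it stands a 63.5 kcal/mol barrier in electronic energy above the minimum at the reactant end of the path at ωB97M-V/def2-TZVP//B3LYP-D3(BJ)/def2-SVP in the gas phase. The blind forecast of 42.0 kcal/mol for the barrier in electronic energy above the minimum at the reactant end of the path at B3LYP-D3(BJ)/def2-SVP in the gas phase came out 18.5 kcal/mol too low.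

B: Do C3-H3 and H4-C4 change one after the other?

A: Along the path C3-H3 and H4-C4 change together. As for the sequence, the blind forecast that the two bonds would change together along the path is left without a verdict here. The forecast that the path would run in one stage holds: the path runs in one stage.

B: How do H4-H3, H4-C4 and C3-H3 stand beyond the transition state?

A: 75% into the stretch of the path in which the bonds change, the electronic energy at B3LYP-D3(BJ)/def2-SVP in the gas phase stands at 45.1 kcal/mol above the minimum at the reactant end of the path; H4-H3 is 0.78 Å long (bond order 0.87), H4-C4 is 1.95 Å long (0.09), C3-H3 is 1.94 Å long (0.09). At 75% of that stretch the path is not yet at its end: the energy there lies 30.3 kcal/mol above the minimum at the product end of the path. The step comes with a 14.8 kcal/mol reaction energy in electronic energy between the minima at the two ends of the path at B3LYP-D3(BJ)/def2-SVP in the gas phase.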